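Which groups sit on the reacting atoms of `C[C:2]#[N+:5][C-:8](c1ccncc1)[CH:1]=[CH2:7]>>C[C:2]1=[N:5][C:8](c2ccncc2)=[CH:1][CH2:7]1`? C2 carries a methyl group and is joined by a triple bond to N5. C8 carries two groups: a pyridyl ring, bound through the ring carbon opposite the ring nitrogen, and a vinyl group. The inner vinyl carbon, C1, bears one hydrogen, and the outer one, C7, is a methylene end.

The step drawn here, read from left to right, is a 1,5-electrocyclisation of a C-vinyl nitrile ylide.

Where do the formal charges stand in the reactant? N5 has a formal plus charge and its neighbour C8 a formal minus charge, and the molecule as a whole is neutral. The pyridyl ring is drawn the same on both sides of the arrow, and so is the methyl group on C2.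

Which atoms have to meet? In `[CH2:7]=[CH:1][C-:8]([N+:5]#[C:2]C)c1ccncc1` five atoms make up an open chain, in the sequence C2, N5, C8, C1, C7. Its two ends, C2 and C7, have no bond between them as drawn. C2-C7 forms, and no bond breaks.

What becomes of the multiple bonds along the chain? C2-N5 goes from a triple to a double bond. C1-C7 drops to a single bond. C8-C1 rises to a double bond. N5 stays bound to both C2 and C8.

What is new in `C[C:2]1=[N:5][C:8](c2ccncc2)=[CH:1][CH2:7]1`? It has a five-membered ring, closed by C2-C7, with N5 as its one ring nitrogen, and it carries no formal charges. C7 is now a ring methylene.

On geometries from B3LYP-D3(BJ)/def2-SVP throughout: electronic energies in the gas phase, with barriers from the reactant at its lowest located minimum. At B3LYP-D3(BJ)/def2-SVP this step's barrier is 11.8 kcal/mol, at ωB97M-V/def2-TZVP 9.1 kcal/mol: a move by -2.7 kcal/mol. That move has a median of -2.7 kcal/mol in its class (66 steps computed alike) and runs from -3.4 kcal/mol to -2.2 kcal/mol in eight of ten: this step lies inside that span. For a next step of this class computed alike: add the class's median to the barrier at B3LYP-D3(BJ)/def2-SVP and allow for 0.7 kcal/mol: in eight of ten or more of these steps the sum lay that near the barrier at ωB97M-V/def2-TZVP. For this step too the sum came within the allowance: 9.1 kcal/mol, 0.0 kcal/mol from its barrier at ωB97M-V/def2-TZVP; without the median added the miss is 2.7 kcal/mol; this step is one of the 66 steps counted.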